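What stays the same on both sides of this step is the drawing itself: `[N:3]1(Cc2cc(Cl)c3ccccc3n2)[CH2:7][CH2:5][CH:4]([CH:2]=O)[CH2:6][CH2:1]1`. No bond forms or breaks: this is a piperidine ring moving out of its chair. The moving part is the ring path C6-C1-N3-C7-C5-C4. N3 carries a methylene bridge to a quinoline bearing chlorine, C4 carries the formyl carbon C2, and both groups lie outside that path. The energies and structures rest on OrbMol v2, which is a neural network potential.

The forecaster began from the familiar cost of twisting a cyclohexane chair and adjusted it. Swapping one carbon for N3 removed some hydrogen-hydrogen eclipsing, and the soft pyramid at nitrogen made torsions around C1-N3 and C7-N3 a little cheaper, which argued for a slightly lower barrier. Eclipsing along C4-C5 and C4-C6 was still taken to dominate at the peak, where the ring atoms approach a common plane. The formyl group on C4 was judged small enough to add little strain, and the large group on N3 was expected to stay pseudo-equatorial as nitrogen adjusted, with no serious flagpole contact in the folded ring. The aromatic unit was left aside as free to rotate away, its chlorine too remote to matter, and faint attractions to ring hydrogens in the folded form were allowed to offset a little strain. On these grounds the forecaster committed to one figure for the barrier and another for the twist-boat above the chair.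

The ring was then followed from its starting minimum to the neighbouring one. A chair stands at the start and a twist-boat at the end. C2 on C4 is equatorial in the starting chair. Energies are gas-phase electronic energy, counted from the starting form, unless noted. The computation yields a climb of 8.6 kcal/mol in electronic energy to the saddle point. The path was traced from one starting conformer. Thermal corrections give 9.5 kcal/mol as the free energy of activation at 298 K (Grimme's treatment of low modes), and the path also carries a barrier of 5.7 kcal/mol in electronic energy for the way back. The forecast of 10.5 kcal/mol for the barrier in electronic energy ended up 1.9 kcal/mol too high. The end lies 2.9 kcal/mol above the start in electronic energy. In free energy at 298 K, end minus start is 3.1 kcal/mol. The guess of 5.5 kcal/mol for the end minus the start in electronic energy turned out 2.6 kcal/mol too high. The potential approximates ωB97M-V in def2-TZVPD. Geometry along the path can be read from the ring and from N3. The ring's puckering amplitude reads 0.54 Å at the saddle point, against 0.53 Å in the chair and 0.77 Å in the twist-boat. The sum of the three bond angles at N3 goes from about 350° in the chair to 349° at the saddle and to about 340° in the twist-boat. This is the first leg of a ring inversion; the way on to the other chair was not computed.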